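`c1(C)[n:6][c:1](-[c:2]2[c:9](cc(Cl)c(OC)[cH:8]2)[Cl:4])[c:3]2c(n1)[nH]c(c2[C:5]#N)C`

The bond C1-C2 is what moves in `c1(C)[n:6][c:1](-[c:2]2[c:9](cc(Cl)c(OC)[cH:8]2)[Cl:4])[c:3]2c(n1)[nH]c(c2[C:5]#N)C`. It is a single bond between a benzene ring, entered at C2, and a six-membered ring with two nitrogens, entered at C1. The step is the passage of two linked aromatic rings through one plane. The benzene ring also carries a methoxy group on the carbon bonded to C8, and a second chlorine stands opposite C2. The other ring shares the edge that holds C3 with a five-membered ring whose nitrogen bears a hydrogen. That five-membered ring has a methyl group on the carbon beside its nitrogen and, on the carbon bonded to C3, a nitrile group whose carbon is C5. A further methyl group sits on the six-membered ring, on the carbon between its two nitrogens. Both geometries and energies were computed with OrbMol v2 (a neural network potential). Of the four atoms beside the axis, C9 bears a chlorine, C8 bears a hydrogen, C3 belongs to a fused ring and N6 is bare. C5 stands one ring atom beyond C3, on the same side of the axis, and H8 sits on C8. Going through the plane brings C3 past C8 and N6 past C9.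

The drawing fixes the bonds and leaves the shape open, and both ends of the step are drawn alike. How far are the rings turned at rest, and how far at the top? Do the axis bond and the ring angle at C1 give way? How near do the meeting atoms come? What does the passage cost, and does either end lie lower?

Take the twist first. At the top the twist about C1-C2 comes to 1°; it is about 55° at the outset and about 55° at the finish. At the top the torsion angle C3-C1-C2-C9 comes to -179°. The bond and the angle at C1 answer the next question. C1-C2 goes from 1.48 Å through 1.50 Å at the top to 1.48 Å. At the top the angle N6-C1-C2 comes to 114°; it is 118° at the outset and 118° at the finish. The potential was trained to match ωB97M-V in def2-TZVPD. The two meeting edges answer the third. At the top, where C3 meets C8, C5···H8 is down to 2.19 Å. At the top, where N6 meets C9, N6···Cl4 is down to 2.78 Å.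

The energies complete the account. Barriers start from the starting minimum, in gas-phase electronic energy, unless said otherwise. The path crosses a saddle point 11.4 kcal/mol above the start in electronic energy, which corresponds to a barrier of 11.9 kcal/mol in free energy at 298 K, low modes treated after Grimme. The path began from one starting conformer. The end minus the start is 0.1 kcal/mol in electronic energy, too little to call one the lower. The free energy of the step at 298 K comes to 0.0 kcal/mol. The account covers this passage alone. A second flat form, C3 beside C9, was left out.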